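How high is the barrier of this step, and which of its several numbers am I meant to quote?

Begin with the drawing: `CC[S:5]([CH2:7][CH3:9])=[N:6]C(=O)c1ccccc1>>[CH2:9]=[CH2:7].CC[S:5][NH:6]C(=O)c1ccccc1`. On the left, S5 carries two ethyl groups and a double bond to N6, and N6 bears a benzoyl group. In the ethyl group that reacts, C7 sits on S5, and C9 is a methyl end that holds H9. Reading across to the right, H9-N6 forms, H9-C9 breaks, C7-S5 breaks, S5-N6 drops to a single bond, and C9-C7 rises to a double bond.

The step drawn here, read from left to right, is a syn elimination of a sulfilimine over five centres, the nitrogen taking the beta hydrogen, giving an alkene and a sulfenamide.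

From these structures alone, what might one estimate? The forecaster reasoned that the imino nitrogen would be a strong internal base, and that its benzoyl group would blunt that basicity and push the barrier back up. It thought that the plain methyl end and unsubstituted ethylene would give the transition state no extra help, and that the cyclic hydrogen transfer would need an awkward geometry. For the whole step, the forecaster reasoned that the new N-H bond and the conjugation of N6 with the benzoyl group should pay back much of the cost, and that a deficit should remain in electronic energy.

Now we need a convention before any number means anything. What follows is electronic energy at ωB97M-V/def2-TZVP on geometries from B3LYP-D3(BJ)/def2-SVP in the gas phase, with each barrier counted from the reactant at its lowest located minimum, wherever nothing else is named. On that footing the calculation finds a barrier of 36.4 kcal/mol above the reactant at its lowest located minimum, in electronic energy at ωB97M-V/def2-TZVP//B3LYP-D3(BJ)/def2-SVP in the gas phase. As for the height of this climb, the blind forecast of 27.0 kcal/mol for the barrier in electronic energy above the reactant at its lowest located minimum at ωB97M-V/def2-TZVP//B3LYP-D3(BJ)/def2-SVP in the gas phase was 9.4 kcal/mol too low.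

Keep the same saddle point and change the kind of energy. Next comes a barrier of 32.5 kcal/mol above the reactant at its lowest located minimum, in electronic energy with zero-point energy at ωB97M-V/def2-TZVP//B3LYP-D3(BJ)/def2-SVP in the gas phase. The step then has a barrier of 32.3 kcal/mol above the reactant at its lowest located minimum, in enthalpy at ωB97M-V/def2-TZVP//B3LYP-D3(BJ)/def2-SVP in the gas phase. Going on to free energy, we reach a barrier of 32.6 kcal/mol above the reactant at its lowest located minimum, in free energy (harmonic, 1 atm) at ωB97M-V/def2-TZVP//B3LYP-D3(BJ)/def2-SVP in the gas phase.

The treatment of low modes after Grimme places each vibration's entropy between that of a harmonic oscillator and that of a free rotor, with softer vibrations closer to the rotor, while zero-point energy and enthalpy stay harmonic. That treatment gives a barrier of 32.6 kcal/mol above the reactant at its lowest located minimum, in free energy (low modes after Grimme, 1 atm) at ωB97M-V/def2-TZVP//B3LYP-D3(BJ)/def2-SVP in the gas phase. With the other standard state, the two free energies read a barrier of 32.6 kcal/mol above the reactant at its lowest located minimum, in free energy (harmonic, 1 M) at ωB97M-V/def2-TZVP//B3LYP-D3(BJ)/def2-SVP in the gas phase and a barrier of 32.6 kcal/mol above the reactant at its lowest located minimum, in free energy (low modes after Grimme, 1 M) at ωB97M-V/def2-TZVP//B3LYP-D3(BJ)/def2-SVP in the gas phase.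

Now hold the geometries fixed and change the level instead. On the geometries optimised at B3LYP-D3(BJ)/def2-SVP, the saddle point's and those of the minima on both sides, the barrier in electronic energy above the reactant at its lowest located minimum in the gas phase comes to 26.9 kcal/mol at B3LYP-D3(BJ)/def2-SVP, 29.9 kcal/mol at B3LYP-D3(BJ)/6-31G(d), 31.1 kcal/mol at ωB97X-D/def2-SVP and 36.4 kcal/mol at ωB97M-V/def2-TZVP. Two of those values can also be stated as shifts. Going from B3LYP-D3(BJ)/def2-SVP to B3LYP-D3(BJ)/6-31G(d)//B3LYP-D3(BJ)/def2-SVP, in electronic energy in the gas phase, raises the barrier, counted from the reactant at its lowest located minimum, by 3.0 kcal/mol. Likewise, going from B3LYP-D3(BJ)/def2-SVP to ωB97X-D/def2-SVP//B3LYP-D3(BJ)/def2-SVP, in electronic energy in the gas phase, raises the barrier, counted from the reactant at its lowest located minimum, by 4.2 kcal/mol.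

Where does the step lead? The path shows a reaction energy of 2.0 kcal/mol between the minima at the two ends of the path, in electronic energy at ωB97M-V/def2-TZVP//B3LYP-D3(BJ)/def2-SVP in the gas phase. It also shows a reaction energy of -3.5 kcal/mol between the minima at the two ends of the path, in electronic energy at B3LYP-D3(BJ)/def2-SVP in the gas phase. Full separation gives a reaction energy of 6.5 kcal/mol between the separate, relaxed molecules of the two sides, in electronic energy at ωB97M-V/def2-TZVP//B3LYP-D3(BJ)/def2-SVP in the gas phase. The blind forecast of 4.0 kcal/mol for the reaction energy in electronic energy between the separate, relaxed molecules of the two sides at ωB97M-V/def2-TZVP//B3LYP-D3(BJ)/def2-SVP in the gas phase was 2.5 kcal/mol too low.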